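`C[C:7](N)([CH:2]=[CH2:1])[NH2:9]`

What happens to this step when the group on C7, the very carbon that trades one bond for another, is changed from methyl to hydroxy?

I start with the methyl member, `C[C:7](N)([CH:2]=[CH2:1])[NH2:9]>>C[C:7]1(N)[CH2:1][CH:2]1[NH2:9]`. I read the labels one at a time. C7 carries the methyl group, two amino groups and the alkene carbon C2. N9 is the nitrogen of one of those amino groups. C7-C1 forms. N9-C2 forms. C7-N9 breaks. C2-C1 drops to a single bond. N9 moves from C7 to C2, and a ring of three carbons closes.

The hydroxy member is `N[C:7](O)([CH:2]=[CH2:1])[NH2:9]>>N[C@:7]1(O)[CH2:1][C@H:2]1[NH2:9]`. The same atoms react. One group differs, and it stands on C7, an atom that gains one bond and loses another. The change is placed on a reacting atom itself. I commit to that reading and move on.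

Three questions are open. How high is each barrier? What happens around C7 at the transition state? Where does each step end?

I take the energies now. Here is the convention: what follows is electronic energy at ωB97M-V/def2-TZVP on geometries from B3LYP-D3(BJ)/def2-SVP in the gas phase wherever nothing else is named, with each barrier counted from the minimum at the reactant end of the path. From the methyl member to the hydroxy member the barrier in electronic energy above the minimum at the reactant end of the path at ωB97M-V/def2-TZVP//B3LYP-D3(BJ)/def2-SVP in the gas phase goes up by 7.9 kcal/mol, from 75.4 kcal/mol to 83.3 kcal/mol.

Next I look at the transition states. For the bonds and charges, the bond orders are of Wiberg's kind, in the IAO basis and the charges are IAO charges, at B3LYP-D3(BJ)/def2-SVP. In each member the reacting atoms C7, C1, C2 and N9 form a ring of four atoms. In the calculation, the transition state is central in both members.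

I begin with the bond that breaks at the changed carbon, C7-N9. C7-N9 at the transition state of the methyl member, 2.29 Å, is shorter than that bond at the transition state of the hydroxy member, 2.34 Å. How far has it come beside N9-C2? At the transition state of the methyl member, C7-N9 is further along than N9-C2, and at the transition state of the hydroxy member, C7-N9 is further along than N9-C2.

Now I turn to N9-C2 itself, the new bond at the far end of the migrating nitrogen. N9-C2 at the transition state of the hydroxy member, 1.79 Å, is longer than that bond at the transition state of the methyl member, 1.75 Å.

That leaves C7-C1, the new bond at the changed carbon. The two members are about the same in the C7-C1 distance and the charge on C1, all at the transition state. Which of the two new bonds has come further in each member? At the transition state of the methyl member, C7-C1 is less advanced than N9-C2. N9-C2 is further along than C7-C1 at the transition state of the hydroxy member.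

I go back to the atom that carries the group. What charge sits on C7? The charge on C7 at the transition state of the hydroxy member, 0.44 e, is more positive than that at the transition state of the methyl member, 0.27 e.

Where does each step end? I compare the two ends of the paths. The reaction energy in electronic energy between the minima at the two ends of the path at ωB97M-V/def2-TZVP//B3LYP-D3(BJ)/def2-SVP in the gas phase for the hydroxy member, 13.8 kcal/mol, is higher than that for the methyl member, 8.0 kcal/mol.

One last look at the barriers, from the method behind the geometries. The methyl member has a barrier for the methyl member of 71.1 kcal/mol in electronic energy above the minimum at the reactant end of the path at B3LYP-D3(BJ)/def2-SVP in the gas phase. The hydroxy member has a barrier for the hydroxy member of 79.0 kcal/mol in electronic energy above the minimum at the reactant end of the path at B3LYP-D3(BJ)/def2-SVP in the gas phase.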